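`[CH:5]#[CH:2].C1CC(O[BH:7]OC2CCC2)C1`

We have two bonds to make and one to break: C5-B7 and C2-H7 have to form, and B7-H7 has to go. Let us put the step on the board as drawn, `[CH:5]#[CH:2].C1CC(O[BH:7]OC2CCC2)C1>>C1CC(O[B:7](OC2CCC2)[CH:5]=[CH2:2])C1`. As drawn, from left to right, this step is a hydroboration of an alkyne by a free monomeric borane, boron and hydrogen adding to one side over four centres.

On the left we have two molecules. One is `[CH:5]#[CH:2]`, with C5 and C2 joined by a triple bond and each of them carrying one hydrogen. As drawn, the two carbons are alike, so the labels alone tell them apart. The other molecule is `[BH:7](OC1CCC1)OC1CCC1`, where B7 holds H7 and two oxygens. Each of those oxygens leads on to a carbon ring. Each ring has four members, and it is drawn the same way on both sides of the arrow.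

On the right stands `[CH2:2]=[CH:5][B:7](OC1CCC1)OC1CCC1`. Here B7 holds C5 and the same two oxygens, so we count three bonds at B7 on the left and three on the right. H7 stands on B7 in the drawing on the left and on C2 in the drawing on the right. C5-C2 is drawn triple on the left and double on the right. Those four atoms, C5, C2, B7 and H7, are the ones to watch, and we will put our questions to them as we walk along.

We need two conventions for the numbers. Unless something else is named, an energy here is an electronic energy at B3LYP-D3(BJ)/def2-SVP in the gas phase, and a barrier is counted from the complex of the two partners. By bond order is meant the Wiberg bond order in the IAO basis.

Now we set out from the reactant end, with our eyes on C5-B7, C2-H7 and B7-H7. 26% into the stretch of the path in which the bonds change, the electronic energy at B3LYP-D3(BJ)/def2-SVP in the gas phase stands at 28.2 kcal/mol above the complex of the two partners; C5-B7 is 2.08 Å long (bond order 0.25), C2-H7 is 2.14 Å long (0.02), B7-H7 is 1.21 Å long (0.88).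

Where does the transition state lie? The transition state comes at 49% of the stretch of the path in which the bonds change. How high does that saddle point stand? The calculation gives a barrier in electronic energy above the complex of the two partners at B3LYP-D3(BJ)/def2-SVP in the gas phase that comes to 35.7 kcal/mol. Beside it we set a barrier in electronic energy above the complex of the two partners at ωB97M-V/def2-TZVP//B3LYP-D3(BJ)/def2-SVP in the gas phase that comes to 37.0 kcal/mol. How far have the three bonds come at that saddle point? The three forming and breaking bonds have made 33% of their change in bond order at the transition state, on average: by that measure (under 40% early, over 60% late) it is early; where it lies on the way, in per cent of the stretch, is another measure. The path runs in one stage.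

Beyond the saddle point we read C5-B7, C2-H7 and B7-H7 again. 98% into the stretch of the path in which the bonds change, the electronic energy at B3LYP-D3(BJ)/def2-SVP in the gas phase stands at 13.4 kcal/mol below the complex of the two partners; C5-B7 is 1.55 Å long (bond order 0.92), C2-H7 is 1.11 Å long (0.90), B7-H7 is 2.02 Å long (0.04). And at 98% of that stretch the path is not yet at its end: the energy there lies 36.0 kcal/mol above the minimum at the product end of the path. For the step as a whole we have a -49.4 kcal/mol reaction energy in electronic energy between the minima at the two ends of the path at B3LYP-D3(BJ)/def2-SVP in the gas phase.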